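`CC(C)[C:1](=[O:6])[Si:8](C)(C)C`

Nothing here is taken on trust, so start with what is drawn. C1 carries an isopropyl group, the doubly bonded O6 and Si8, and Si8 carries three methyl groups besides. The step as drawn is `CC(C)[C:1](=[O:6])[Si:8](C)(C)C>>CC(C)[C:1][O:6][Si:8](C)(C)C`. The step drawn here, read from left to right, is a 1,2-shift of silicon from carbon to oxygen in an acylsilane. Which atoms change partners? Si8-O6 forms, Si8-C1 breaks, and C1-O6 drops to a single bond. On the right of the arrow O6 stands between C1 and Si8, and C1 has two neighbours left, O6 and the isopropyl group.

The forecaster reasoned that the new silicon-oxygen bond would supply the driving force. It argued that the lost carbonyl pi bond and the new carbene would outweigh that gain. The product should therefore lie above the reactant. From this the forecaster inferred that the transition state would look like the product side and be late. It expected the silicon-oxygen bond to lead and the silicon-carbon bond to break behind it. The forecaster pictured one continuous motion through a bridged three-membered arrangement, and a single stage was expected from that. The forecaster judged that trading the pi bond for a bridged geometry and a carbene would set the height of the barrier.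

Now the calculation has to answer for each of these. The level is B3LYP-D3(BJ)/def2-SVP in the gas phase and the energies are given in electronic energy, unless something else is named; a barrier is counted from the minimum at the reactant end of the path. Charges are IAO charges and bond orders are Wiberg bond orders in the IAO basis.

Where does the transition state lie? The transition state lies at 38% of the stretch of the path in which the bonds change. The blind forecast that the transition state would be late does not hold: judged by how far the bond changes have come at the transition state, 53% on average (under 40% early, over 60% late), the transition state is central; the per cent of the stretch says where it lies on the way, which is another measure.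

How high is the climb to that point? One answer is a 29.1 kcal/mol barrier in electronic energy above the minimum at the reactant end of the path at ωB97M-V/def2-TZVP//B3LYP-D3(BJ)/def2-SVP in the gas phase. Beside it stands a 36.3 kcal/mol barrier in electronic energy above the minimum at the reactant end of the path at B3LYP-D3(BJ)/def2-SVP in the gas phase. The blind forecast of 28.0 kcal/mol for the barrier in electronic energy above the minimum at the reactant end of the path at B3LYP-D3(BJ)/def2-SVP in the gas phase lies 8.3 kcal/mol under the calculated value.

Does Si8-O6 change before Si8-C1, or do the two change in the same moment? Si8-O6 reaches half of its change at 31% of the stretch of the path in which the bonds change, and Si8-C1 reaches half of its change at 42% of that stretch. On the sequence of the two, the blind forecast that Si8-O6 would change before Si8-C1 along the path has the numbers leaning for it: they put Si8-O6 ahead, though not by enough on every measure for a firm call.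

How do Si8-O6 and Si8-C1 stand once the path has passed the transition state? At 49% of the stretch of the path in which the bonds change the electronic energy at B3LYP-D3(BJ)/def2-SVP in the gas phase is 35.9 kcal/mol above the minimum at the reactant end of the path, with Si8-O6 at 1.82 Å (bond order 0.48), Si8-C1 at 2.13 Å (0.36). And what remains of Si8-C1 further on? At 97% of that stretch the energy is 31.2 kcal/mol, with Si8-O6 at 1.77 Å (bond order 0.62), Si8-C1 at 2.45 Å (0.09). For the whole step the calculation finds a reaction energy in electronic energy between the minima at the two ends of the path at B3LYP-D3(BJ)/def2-SVP in the gas phase that comes to 29.5 kcal/mol.

In how many stages does the path run? The blind forecast that the path would run in one stage holds: the path runs in one stage.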